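How high is the climb to this ring? I start from the drawing: `CCOC(=O)[C:9]#[N+:1][S-:7].CCC[C:4]#[N:8]>>CCC[c:4]1[s:7][n:1][c:9](C(=O)OCC)[n:8]1`. The step drawn here, read from left to right, is a 1,3-dipolar cycloaddition of a nitrile sulfide to a cyano group. Partner A is `CCOC(=O)[C:9]#[N+:1][S-:7]`, which bears N1, S7 and C9, and partner B is `CCC[C:4]#[N:8]`, which bears C4 and N8.

I count the bonds. Two bonds form: C9-N8 and S7-C4. The new ring holds C4, S7, N1, C9 and N8. The ester group sits on C9. The propyl chain sits on C4. In the drawing, S7 carries the negative formal charge and N1 the positive one. Partner B carries no formal charge. No bond in the ester group or in the propyl chain changes as drawn. N1 stays bonded to C9 and S7, and ends up in the ring between them. C9-N1 and N8-C4 are both drawn triple on the left. What becomes of them? How far has each new bond come at the saddle point? Which partner hands over electrons? What does each partner pay to get into shape? I take these one at a time.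

I want lengths before anything else. The transition state has lengths of 2.02 Å for C9-N8 and 2.78 Å for S7-C4 at the transition state. The closed ring has a C9-N8 distance of 1.37 Å at the product end of the path and an S7-C4 distance of 1.75 Å.

Then I want to know how far each bond has changed. For what follows, by bond order is meant the Wiberg bond order in the IAO basis, by charge the IAO charge, at B3LYP-D3(BJ)/def2-SVP. The bond order of C9-N8 at the transition state, 0.32, is larger than that of S7-C4, 0.19. Each forming bond has its own tally. C9-N8 has covered 26% of the way to its product bond order at the transition state, and S7-C4 has covered 17% of the way to its product bond order. The two forming bonds have made 21% of their change in bond order on average. And the two drawn triple bonds? The saddle point has C9-N1 with a bond order of 2.14 and N8-C4 with a bond order of 2.63. How is the path built? The path runs in one stage, with a synchronicity of 0.79 at the transition state. Where between the two ends does this saddle point lie? The transition state is early.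

Energies come next. From here on, unless the sentence names something else, read every energy as electronic energy at M06-2X/def2-TZVP on geometries from B3LYP-D3(BJ)/def2-SVP in the gas phase and every barrier as measured from the complex of the two partners.

The orbitals come up now. The gap from the HOMO of partner A to the LUMO of partner B at B3LYP-D3(BJ)/def2-SVP, 7.0 eV, is larger than the gap from the HOMO of partner B to the LUMO of partner A at B3LYP-D3(BJ)/def2-SVP, 6.5 eV. Which way does charge actually move? Partner A has taken up 0.04 e of charge at the transition state, and partner B has given up 0.04 e of charge at the transition state.

What does the bending cost? The electronic distortion energy of partner B at B3LYP-D3(BJ)/def2-SVP in the gas phase, 3.2 kcal/mol, is smaller than that of partner A, 14.3 kcal/mol. The two distorted partners then meet with an electronic interaction energy of -12.9 kcal/mol between the two distorted partners at the transition state at B3LYP-D3(BJ)/def2-SVP in the gas phase.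

How high, then, is the climb? The calculation gives a 17.4 kcal/mol barrier at M06-2X/def2-TZVP//B3LYP-D3(BJ)/def2-SVP in the gas phase, in electronic energy, above the complex of the two partners. Where does the step end? The step ends with a -45.6 kcal/mol reaction energy at M06-2X/def2-TZVP//B3LYP-D3(BJ)/def2-SVP in the gas phase, in electronic energy, between the minima at the two ends of the path.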